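What did the forecaster have in view, and what was hidden? It saw the drawn reactant `C/[N:8]=[N:2]/[N:7]([CH3:1])N`, the drawn product `C[N-]N(C)N=[NH2+]`, the list of bonds that change, the method and the medium. It saw no energy, no length and no bond order from the calculation.

The structures alone say this. In the reactant the methyl carbon C1 sits on N7, and N7 is joined to N2. In the product the same carbon sits on N2. C1-N2 forms and C1-N7 breaks, so the methyl group moves from one nitrogen to its neighbour. As drawn, the product carries a formal negative charge on N8 and a formal positive charge on the terminal nitrogen next to N7.

The forecaster pictured the methyl carbon bridging both nitrogens with two partial bonds. It reasoned that such a passage should be costly, since N2 would have to take up the methyl group while pushing electrons toward N8. The forecaster thought the charge-separated product should be poorly off with nothing around it to steady the charges. It reasoned that the saddle point should therefore look like the product and come late. The bridging carbon was expected to stand closer to N2 than to N7. The forecaster judged that the other groups should not ease the climb.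

What has to be known before anything else? Where the carbon stands at the saddle point. The old bond starts with C1-N7 measuring 1.45 Å at the reactant end of the path, and the optimised saddle point has C1-N7 measuring 2.07 Å at the transition state. On this stretched bond, the forecast of 2.05 Å for C1-N7 is 0.02 Å shorter than the calculated value and counts as a hit. And the new contact? The same structure shows C1-N2 measuring 1.96 Å, while the finished bond has C1-N2 measuring 1.47 Å at the product end of the path. The blind forecast of 1.85 Å for C1-N2 at the transition state is 0.11 Å shorter than the calculated value and counts as a hit.

Lengths alone do not tell how far each bond has changed; for that a bond-order scale is needed, and the bond orders are of Wiberg's kind, in the IAO basis and the charges are IAO charges, at B3LYP-D3(BJ)/def2-SVP. On that scale the bridging carbon keeps a C1-N7 bond order of 0.35 at the transition state and has a C1-N2 bond order of 0.39. Expressed as progress, C1-N7 has covered 66% of the way to its product bond order, and C1-N2 has covered 40% of the way to its product bond order. In the mean, the two forming and breaking bonds have made 53% of their change in bond order on average. Regarding the place of the saddle point on the path: the blind forecast that the transition state would be late does not hold: the saddle point is central.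

How high is the climb? A convention must come before the figure: the level is ωB97M-V/def2-TZVP//B3LYP-D3(BJ)/def2-SVP in the gas phase and the energies are given in electronic energy, unless something else is named; a barrier is counted from the minimum at the reactant end of the path. The methyl shift then comes out with a 57.5 kcal/mol barrier in electronic energy above the minimum at the reactant end of the path at ωB97M-V/def2-TZVP//B3LYP-D3(BJ)/def2-SVP in the gas phase. As for that height, the blind forecast of 56.0 kcal/mol for the barrier in electronic energy above the minimum at the reactant end of the path at ωB97M-V/def2-TZVP//B3LYP-D3(BJ)/def2-SVP in the gas phase lies 1.5 kcal/mol under the calculated value and counts as a hit.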